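Exam question: how high is the barrier of the step `F[C@H:3]([CH:8]=[CH2:6])[CH2:7][C:5](Cl)=[CH2:4]>>F/[CH:3]=[CH:8]\[CH2:6][CH2:4][C:5](Cl)=[CH2:7]`, and from where is it counted?

In the reactant `[CH2:6]=[CH:8][C@@H:3](F)[CH2:7][C:5](=[CH2:4])Cl`, C3 carries the fluorine and is bonded to C8 and C7, and C8 is doubly bonded to the methylene end C6. C5 carries the chlorine, is bonded to C7 and is doubly bonded to the methylene end C4. In the product `[CH2:7]=[C:5](Cl)[CH2:4][CH2:6]/[CH:8]=[CH:3]\F`, the fluorine stands on the double bond between C3 and C8, and the chlorine stays on C5. As drawn, C6-C4 forms and C3-C7 breaks. C8-C3 rises to a double bond, C7-C5 rises to a double bond, C6-C8 drops to a single bond and C5-C4 drops to a single bond. As drawn, from left to right, this step is a Cope rearrangement. At the transition state the reacting atoms form a ring of six atoms, a boat: they lie roughly as in the boat form of cyclohexane, not as in its chair form.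

The forecaster reasoned that the boat would suffer from eclipsing of the two allyl fragments and from an unfavourable contact between C8 and C5. Fluorine on C3 should weaken the C3-C7 bond and should stabilise the partial positive charge expected at C3. Chlorine on C5 should help the delocalised allyl-like fragment slightly. The forecaster expected these two effects to bring the barrier somewhat below that of an unsubstituted boat. For the reaction energy, a terminal alkene turning into an internal one should pay a little. Fluorine moving from a saturated carbon onto an alkene carbon should cost a little, and the forecaster mistakenly held that the cis arrangement should give up a little as well, though a cis fluoroalkene of this kind is usually as stable as its trans isomer or slightly more so. The forecaster concluded that the reaction should run mildly downhill.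

Now to the height of the saddle point. The setting, unless another is named: electronic energy, ωB97M-V/def2-TZVP//B3LYP-D3(BJ)/def2-SVP, the gas phase, with a barrier measured from the reactant at its lowest located minimum. The calculation gives a barrier of 45.2 kcal/mol in electronic energy above the reactant at its lowest located minimum at ωB97M-V/def2-TZVP//B3LYP-D3(BJ)/def2-SVP in the gas phase. The blind forecast of 39.0 kcal/mol for the barrier in electronic energy above the reactant at its lowest located minimum at ωB97M-V/def2-TZVP//B3LYP-D3(BJ)/def2-SVP in the gas phase turned out 6.2 kcal/mol too low.

The starting point of the count comes next. A second zero yields a barrier of 44.0 kcal/mol in electronic energy above the minimum at the reactant end of the path at ωB97M-V/def2-TZVP//B3LYP-D3(BJ)/def2-SVP in the gas phase.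

Then comes the level of theory. Level after level on the same structures (the saddle point and the minima on both sides, from B3LYP-D3(BJ)/def2-SVP), the barrier in electronic energy above the reactant at its lowest located minimum in the gas phase reads 38.7 kcal/mol at B3LYP-D3(BJ)/def2-SVP, 42.8 kcal/mol at M06-2X/6-31G(d), 40.7 kcal/mol at PBE0-D3(BJ)/def2-SVP and 45.2 kcal/mol at ωB97M-V/def2-TZVP. As a shift, in electronic energy in the gas phase, the change from B3LYP-D3(BJ)/def2-SVP to M06-2X/6-31G(d)//B3LYP-D3(BJ)/def2-SVP raises the barrier, counted from the reactant at its lowest located minimum, by 4.1 kcal/mol. Likewise, in electronic energy in the gas phase, the change from B3LYP-D3(BJ)/def2-SVP to PBE0-D3(BJ)/def2-SVP//B3LYP-D3(BJ)/def2-SVP raises the barrier, counted from the reactant at its lowest located minimum, by 2.0 kcal/mol.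

Solvent comes last. For the polar medium, going from the gas phase to a conductor-like polarizable continuum model of acetonitrile at B3LYP-D3(BJ)/def2-SVP, in electronic energy, moves the barrier, counted from the reactant at its lowest located minimum, by 0.0 kcal/mol: the two values count as about the same; going from the gas phase to the SMD (solvation model based on density) continuum model of acetonitrile at B3LYP-D3(BJ)/def2-SVP, in electronic energy, moves the barrier, counted from the reactant at its lowest located minimum, by 0.1 kcal/mol: the two values count as about the same. For the other medium, going from the gas phase to a conductor-like polarizable continuum model of toluene at B3LYP-D3(BJ)/def2-SVP, in electronic energy, moves the barrier, counted from the reactant at its lowest located minimum, by 0.0 kcal/mol: the two values count as about the same; going from the gas phase to the SMD (solvation model based on density) continuum model of toluene at B3LYP-D3(BJ)/def2-SVP, in electronic energy, moves the barrier, counted from the reactant at its lowest located minimum, by 0.1 kcal/mol: the two values count as about the same.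

The step ends with a reaction energy that comes to 0.3 kcal/mol in electronic energy between the minima at the two ends of the path at ωB97M-V/def2-TZVP//B3LYP-D3(BJ)/def2-SVP in the gas phase. The path also has a reaction energy that comes to -1.1 kcal/mol in electronic energy between the minima at the two ends of the path at B3LYP-D3(BJ)/def2-SVP in the gas phase. The two species have a reaction energy that comes to 0.0 kcal/mol in electronic energy between the reactant and the product, each at its lowest located minimum at ωB97M-V/def2-TZVP//B3LYP-D3(BJ)/def2-SVP in the gas phase. The blind forecast of -3.0 kcal/mol for the reaction energy in electronic energy between the reactant and the product, each at its lowest located minimum at ωB97M-V/def2-TZVP//B3LYP-D3(BJ)/def2-SVP in the gas phase turned out 3.0 kcal/mol too low.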